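What has to change in `C(OC[CH3:8])[CH:2]=[O:3]>>C1OC[CH2:8][C@H:2]1[OH:3]`, and how high is the barrier of that step?

C8-C2 and O3-H8 are the two bonds to make, C8-H8 is the bond to break, and C2-O3 drops to a single bond. These four changes belong to one step. What is called its class here: steps of two public data sets, computed anew, whose bonds form, break and change in order between the same elements and in the same pattern as this one's.

Start with the reactant, `[CH3:8]COC[CH:2]=[O:3]`, which is ethoxyacetaldehyde: an open chain with an aldehyde at one end and an ethyl ether at the other, and no formal charge anywhere. C2 is the aldehyde carbon. It carries one hydrogen, a double bond to O3 and a methylene group, and that methylene is attached to the ether oxygen. O3 is the carbonyl oxygen, and C2 is its one neighbour. C8 is the terminal methyl carbon of the ethyl group. It bears three hydrogens, H8 among them, and is attached to a second methylene group, the one on the other side of the ether oxygen. Along the chain from C8 to C2, three atoms lie between them: a methylene carbon, the ether oxygen and another methylene carbon.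

At the saddle point, C2, O3, H8 and C8 form a ring of four atoms.

The product, `[OH:3][C@@H:2]1[CH2:8]COC1`, is a tetrahydrofuran with a hydroxyl group on the ring: a five-membered ring of four carbons and one oxygen. The new C8-C2 bond closes that ring. C2 now bears the hydroxyl group, made up of O3 and the former H8, and keeps its own hydrogen, while C8 has become a ring methylene.

On geometries from B3LYP-D3(BJ)/def2-SVP throughout: electronic energies in the gas phase, with barriers from the minimum at the reactant end of the path. The barrier of this step: 79.5 kcal/mol at M06-2X/def2-TZVP; 80.0 kcal/mol at ωB97M-V/def2-TZVP; the move, +0.5 kcal/mol. The class's own record, 95 steps computed alike: a median move of -0.4 kcal/mol, eight of ten from -1.8 kcal/mol to +0.6 kcal/mol: this step lies inside that span. The class's median move, -0.4 kcal/mol, is small: what counts on a next step of this class computed alike is the allowance: the barrier at M06-2X/def2-TZVP with the median added came within 1.4 kcal/mol of the barrier at ωB97M-V/def2-TZVP in eight of ten or more of these steps. For this step the sum is 79.1 kcal/mol and the barrier at ωB97M-V/def2-TZVP 80.0 kcal/mol: 0.9 kcal/mol apart, within the allowance; with nothing added the two barriers lie 0.5 kcal/mol apart; this step is itself among the 95 steps counted.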